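Look at the structures with me, with nothing else at hand. The forecaster thought at once of a sigmatropic shift through a ring of six reacting atoms. The starting ether is `N#C[c:11]1cc[c:4]([O:6][CH2:10][CH:3]=[CH2:7])[cH:8][cH:1]1` and the dienone that comes out of it is `N#C[C:11]1=[CH:1][C@@H:8]([CH2:7][CH:3]=[CH2:10])[C:4](=[O:6])C=C1`. Read the labels. O6 sits on ring carbon C4 and carries the allyl chain C10, C3, C7. C8 is the ring carbon next to C4. O6-C10 breaks, and C8-C7 forms as the new bond between ring and allyl terminus. The cyano group stands on C11, across the ring from C4.

What did the forecaster make of the cyano group? It reasoned that the group was not directly conjugated with the forming bond, and it expected only a slight raise of the barrier from it. The forecaster argued that the ring would have to give up its cyclic conjugation, so the step should cost energy or be only mildly favorable. The forecaster held that a boat shape should lie above a chair shape in energy. It therefore expected a barrier somewhat above what it thought usual for this class.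

And the geometry? The forecaster reasoned that the costly dienone would push the saddle point toward the product side. It expected the carbon-oxygen bond to be stretched and the carbon-carbon bond to be fairly developed. The forecaster thought that the boat would keep the forming bond a little longer, and it guessed the forming distance to be the longer of the two. Its guess for the position of the transition state was central.

Now to the calculation. The reacting atoms form a ring of six atoms in a boat shape, and the saddle point has a single imaginary frequency of 325i cm-1. There the calculation gives lengths of 2.27 Å for C8-C7 and 2.25 Å for O6-C10 at the transition state. For scale, it gives O6-C10 at 1.42 Å at the reactant end of the path and C8-C7 at 1.57 Å at the product end of the path.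

How far has each bond come? A word on the measures: the bond orders are of Wiberg's kind, in the IAO basis and the charges are IAO charges, at B3LYP-D3(BJ)/def2-SVP. The calculation finds that O6-C10 stands at 77% of its change in bond order at the transition state, while C8-C7 stands at 36% of its change in bond order. In the calculation on average the two forming and breaking bonds stand at 57% of their change in bond order. On the course of events, along the path the bonds change in one stage.

How high is the climb? You need the convention here: what follows is electronic energy at ωB97M-V/def2-TZVP on geometries from B3LYP-D3(BJ)/def2-SVP in the gas phase wherever nothing else is named, with each barrier counted from the minimum at the reactant end of the path. The calculation gives a barrier of 45.2 kcal/mol in electronic energy above the minimum at the reactant end of the path at ωB97M-V/def2-TZVP//B3LYP-D3(BJ)/def2-SVP in the gas phase. For the step as a whole it gives a reaction energy of 13.2 kcal/mol in electronic energy between the minima at the two ends of the path at ωB97M-V/def2-TZVP//B3LYP-D3(BJ)/def2-SVP in the gas phase.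

Take the guesses one at a time. On the new bond: the blind forecast of 2.20 Å for C8-C7 at the transition state came out 0.07 Å too short, which counts as a hit. On the bond to oxygen: the forecast of 2.00 Å for O6-C10 came out 0.25 Å too short. On where the saddle point lies: the blind forecast that the transition state would be central holds: this is a central transition state. On the height: the blind forecast of 37.0 kcal/mol for the barrier in electronic energy above the minimum at the reactant end of the path at ωB97M-V/def2-TZVP//B3LYP-D3(BJ)/def2-SVP in the gas phase came out 8.2 kcal/mol too low.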